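Which bonds change in the step `COC(=O)[C@:4]12[C@@H](c3ccoc3)C[C@H:6]([CH:7]=[CH:1]1)[O:2][C:5]2=O>>COC(=O)[C:4]1=[CH:1][CH:7]=[CH:6]C[C@@H]1c1ccoc1.O=[C:5]=[O:2]`, and what do its barrier at two levels of theory and its place among the steps of its class say for a next step of that class?

C4-C5 breaks and C6-O2 breaks; C4-C1 rises to a double bond, C7-C6 rises to a double bond, O2-C5 rises to a double bond, and C1-C7 drops to a single bond. As drawn, from left to right, this step is a retro-Diels-Alder loss of carbon dioxide from the bicyclic adduct of a 2-pyrone and an alkene.

The reactant `COC(=O)[C@@:4]12[CH:1]=[CH:7][C@@H:6](C[C@@H]1c1ccoc1)[O:2][C:5]2=O` is a bicycle whose bridgehead carbons C4 and C6 are joined by three bridges of two atoms each: the alkene pair C1 and C7, the lactone pair C5 and O2, and a saturated pair of a methine carbon and a methylene carbon. C4 is a quaternary carbon: it bears the methyl ester group and is bonded to C1, to C5 and to the methine carbon, which carries a furan ring through a beta carbon of that ring. C6 bears one hydrogen, and its other bonds go to C7, to O2 and to the methylene carbon. C5 is the lactone carbonyl carbon, with a double bond to its carbonyl oxygen and single bonds to C4 and O2. The bridge of C5 and O2 departs as `O=C=O`, and what remains is the cyclohexadiene `COC(=O)[C:4]1=[CH:1][CH:7]=[CH:6]C[C@@H]1c1ccoc1`: C4 now bears the methyl ester group on a double bond, and C6 is a vinylic carbon with one hydrogen.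

On geometries from B3LYP-D3(BJ)/def2-SVP throughout: electronic energies in the gas phase, with barriers from the reactant at its lowest located minimum. This step's barrier is 29.7 kcal/mol at B3LYP-D3(BJ)/def2-SVP and 36.8 kcal/mol at ωB97M-V/def2-TZVP: it moves by +7.1 kcal/mol. For that change the class's median is +6.9 kcal/mol over 244 steps computed alike; eight of ten lie between +6.3 kcal/mol and +7.3 kcal/mol; this step lies inside that span. Take the barrier at B3LYP-D3(BJ)/def2-SVP of a next step computed alike and add the median of its class; the barrier at ωB97M-V/def2-TZVP should lie within 0.6 kcal/mol of that: the sum lay that near in eight of ten or more of the steps counted. Taken as it is, this step's barrier at B3LYP-D3(BJ)/def2-SVP misses the one at ωB97M-V/def2-TZVP by 7.1 kcal/mol; with the median added the sum reads 36.6 kcal/mol and misses by 0.2 kcal/mol: within the allowance. This step belongs to the 244 steps counted.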